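The acetyl member: `CC(=O)[C:1]1=[CH:8][C@H:4](C)[C:6](=O)[O:9][CH2:5]1>>CC(=O)[C:1](/[CH:8]=[CH:4]\C)=[CH2:5].O=[C:6]=[O:9]`

The trifluoromethyl member: `C[C@@H:4]1[CH:8]=[C:1](C(F)(F)F)[CH2:5][O:9][C:6]1=O>>C/[CH:4]=[CH:8]\[C:1](C(F)(F)F)=[CH2:5].O=[C:6]=[O:9]`

Taken from left to right as drawn, the one reaction is a retro-hetero-Diels-Alder loss of carbon dioxide from a 3,6-dihydro-2-pyranone to a diene and so is the other.

The same in both members: the left-hand side is one molecule, with a six-membered ring that holds one oxygen. Its ring atoms run C1, C8, C4, C6, O9, C5, with a double bond between C8 and C1, a methyl group on C4 and a carbonyl oxygen on C6. The right-hand side is two molecules: carbon dioxide, which holds C6 and O9, and an open-chain diene, which holds C5, C1, C8 and C4. C4-C6 and C5-O9 break. C4-C8 rises to a double bond, C1-C5 rises to a double bond, and C8-C1 drops to a single bond. O9-C6 rises to a double bond in carbon dioxide.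

The one group that differs stands on C1: the acetyl group in the acetyl member, the trifluoromethyl group in the trifluoromethyl member. On the left-hand side it sits on a ring carbon of the C8-C1 double bond, next to C5, the carbon of the C5-O9 bond. On the right-hand side it sits on the inner carbon of the C1-C5 double bond. C1 is an atom whose bonds change, and neither bond that breaks touches it.

Only the kind of energy changes; level and medium stay B3LYP-D3(BJ)/def2-SVP and the gas phase; reactants and products keep the structures optimised at B3LYP-D3(BJ)/def2-SVP, where their harmonic frequencies are computed as well; lower means more negative or less positive, and a lower member is named only where the two differ by more than 1.0 kcal/mol; either member's reaction energy is a difference between the separate, relaxed molecules of the two sides: right-hand side less left-hand side; free energy is meant at 298.15 K, with each molecule as an ideal gas at 1 atm; one molecule ends as two in both reactions: translation and rotation are gained at the cost of vibration, a gain of entropy that the free energy counts and the electronic energy does not.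

For the reaction energy in electronic energy the calculation returns 6.0 kcal/mol for the acetyl member and 3.4 kcal/mol for the trifluoromethyl member; the two differ by 2.6 kcal/mol, with the trifluoromethyl member the lower.

The reaction energies in free energy are -8.9 kcal/mol (the acetyl member) and -11.4 kcal/mol (the trifluoromethyl member): the trifluoromethyl member is lower in reaction energy by 2.5 kcal/mol.

Run the trifluoromethyl member's reaction forwards and the acetyl member's backwards, on paper: the energy of that exchange is the trifluoromethyl member's reaction energy less the acetyl member's.

From electronic energy to free energy, -14.9 kcal/mol is the shift of the acetyl member's reaction energy and -14.8 kcal/mol that of the trifluoromethyl member's; with its sign, the difference is -2.6 kcal/mol before and -2.5 kcal/mol after the change, 0.1 kcal/mol apart.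

From 247 reactions of this class 300 pairs were formed and counted: a pair's difference changes by a median of 0.5 kcal/mol, against 14.4 kcal/mol for a reaction energy alone, both as sizes; in eight pairs out of ten the change is 1.2 kcal/mol or less; ranking is possible in electronic energy for 215 pairs: in free energy the ranking comes out the same in 176, opposite in 1, too close to call in 38; this pair was itself counted.

In the case of one more pair from this class, take the difference as it stands in electronic energy and use that value in free energy: eight pairs out of ten stay within 1.2 kcal/mol; of the 215 ranked pairs the ranking survives in 176; single reaction energies are shifted at least twice as much, 14.4 kcal/mol against 0.5 kcal/mol in the median; what is measured is the change of the kind of energy, not the error of the harmonic treatment.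

For this pair the rule is off by 0.1 kcal/mol, a miss within the 1.2 kcal/mol that covers eight pairs in ten; the trifluoromethyl member stays the lower member, in electronic energy and in free energy.

How often such an estimate holds was counted on some computed cases of the class; for further cases it may hold less often.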